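`C[N+:2](=[CH2:6])[N-:4]C(=O)C(F)(F)F.CC/[CH:3]=[CH:5]/C`

Notes to self, structures first. N2 carries a methyl group and a double bond to the methylene end C6, and its neighbour N4 bears the trifluoroacetyl group. On the alkene, C3 bears an ethyl group and C5 bears a methyl group, and C3 and C5 are joined by a double bond. The reaction as drawn: `C[N+:2](=[CH2:6])[N-:4]C(=O)C(F)(F)F.CC/[CH:3]=[CH:5]/C>>CC[C@H:3]1[N:4](C(=O)C(F)(F)F)[N:2](C)[CH2:6][C@@H:5]1C`. The step drawn here, read from left to right, is a 1,3-dipolar cycloaddition of an azomethine imine to an alkene. C6-C5 and N4-C3 form as new bonds. C6-N2 and C5-C3 each drop to a single bond. The product holds a five-membered ring of C3, N4, N2, C6 and C5.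

What should the climb cost? The forecaster reasoned that the trifluoroacetyl group would lower the dipole's filled orbital. It reasoned that the orbital match with an unactivated alkene should then be poor, and that substituents on both alkene carbons would add a further cost. Both effects should push the barrier up.

And the far end of the step? The forecaster reasoned that two strong single bonds would replace a carbon-carbon pi bond and the partial bonds of the dipole. It expected the lost delocalization over the dipole and the acyl group to reduce that gain. It also expected the new ring to take back a further part. Even so, the step should run downhill.

Now the calculation, and first its convention: unless the sentence names something else, read every energy as electronic energy at ωB97M-V/def2-TZVP on geometries from B3LYP-D3(BJ)/def2-SVP in the gas phase and every barrier as measured from the separated molecules. The exo transition state comes out with a barrier of 12.8 kcal/mol in electronic energy above the separated molecules at ωB97M-V/def2-TZVP//B3LYP-D3(BJ)/def2-SVP in the gas phase. The blind forecast of 20.0 kcal/mol for the barrier in electronic energy above the separated molecules at ωB97M-V/def2-TZVP//B3LYP-D3(BJ)/def2-SVP in the gas phase lies 7.2 kcal/mol over the calculated value.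

Same saddle point, same zero, other kinds of energy. Zero-point energy brings a barrier of 14.3 kcal/mol in electronic energy with zero-point energy above the separated molecules at ωB97M-V/def2-TZVP//B3LYP-D3(BJ)/def2-SVP in the gas phase. Enthalpy comes next, with a barrier of 13.8 kcal/mol in enthalpy above the separated molecules at ωB97M-V/def2-TZVP//B3LYP-D3(BJ)/def2-SVP in the gas phase. Free energy gives a barrier of 28.2 kcal/mol in free energy (harmonic, 1 atm) above the separated molecules at ωB97M-V/def2-TZVP//B3LYP-D3(BJ)/def2-SVP in the gas phase. Treating the vibrations the Grimme way gives a barrier of 28.7 kcal/mol in free energy (low modes after Grimme, 1 atm) above the separated molecules at ωB97M-V/def2-TZVP//B3LYP-D3(BJ)/def2-SVP in the gas phase. The standard state of a dissolved species means each molecule taken at unit molar concentration, in place of unit pressure. Switching to that reference, the harmonic route gives a barrier of 26.3 kcal/mol in free energy (harmonic, 1 M) above the separated molecules at ωB97M-V/def2-TZVP//B3LYP-D3(BJ)/def2-SVP in the gas phase. The Grimme route gives a barrier of 26.8 kcal/mol in free energy (low modes after Grimme, 1 M) above the separated molecules at ωB97M-V/def2-TZVP//B3LYP-D3(BJ)/def2-SVP in the gas phase.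

Second question: where does the count start? The complex of the two partners offers a zero of its own. Switching to it gives a barrier of 14.2 kcal/mol in electronic energy above the complex of the two partners at ωB97M-V/def2-TZVP//B3LYP-D3(BJ)/def2-SVP in the gas phase. Enthalpy on this zero comes to a barrier of 13.9 kcal/mol in enthalpy above the complex of the two partners at ωB97M-V/def2-TZVP//B3LYP-D3(BJ)/def2-SVP in the gas phase. The molar Grimme free energy becomes a barrier of 17.3 kcal/mol in free energy (low modes after Grimme, 1 M) above the complex of the two partners at ωB97M-V/def2-TZVP//B3LYP-D3(BJ)/def2-SVP in the gas phase.

Where does the step lead? The step has a -48.3 kcal/mol reaction energy in electronic energy between the separate, relaxed molecules of the two sides at ωB97M-V/def2-TZVP//B3LYP-D3(BJ)/def2-SVP in the gas phase. The path has a -41.2 kcal/mol reaction energy in electronic energy between the minima at the two ends of the path at ωB97M-V/def2-TZVP//B3LYP-D3(BJ)/def2-SVP in the gas phase. The path also has a -38.0 kcal/mol reaction energy in electronic energy between the minima at the two ends of the path at B3LYP-D3(BJ)/def2-SVP in the gas phase. The blind forecast of -31.0 kcal/mol for the reaction energy in electronic energy between the separate, relaxed molecules of the two sides at ωB97M-V/def2-TZVP//B3LYP-D3(BJ)/def2-SVP in the gas phase lies 17.3 kcal/mol over the calculated value.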